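Let us begin with what stands on the board. `[OH-:6].C[S@@+:2](Cc1ccc([N+](=O)[O-])cc1)[CH3:3]>>[OH:6][CH3:3].C[S:2]Cc1ccc([N+](=O)[O-])cc1` On the left we have a sulfur atom, S2, with a positive formal charge and three carbon groups on it. One of them is the methyl group whose carbon is labelled C3. The second is a methyl group that carries no label. The third is a methylene group, and that methylene joins S2 to a six-membered benzene ring with a nitro group at the position opposite. C3 bears three hydrogens besides its bond to S2. The other partner is a hydroxide anion, whose oxygen is O6, with one hydrogen and the negative charge. On the right the two partners have become two neutral molecules: methanol, in which O6 is joined to C3, and a sulfide, in which S2 holds the unlabelled methyl group and the methylene. Reading the two sides against each other, we see that O6-C3 forms and C3-S2 breaks. The ring, the nitro group, the methylene and the unlabelled methyl group stand the same on both sides. C3 is the atom that both bonds share.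

The step drawn here, read from left to right, is a bimolecular nucleophilic substitution at an onium salt by an anion.

We put two conventions on the board for everything that comes. For the energies, here the level is B3LYP-D3(BJ)/ma-def2-SVP (with p functions on hydrogen) in a conductor-like polarizable continuum model of acetonitrile, energies are told in electronic energy and a barrier is measured from the complex of the two partners, save where something else is named; the geometries were optimised in that medium too. For the bonds, by bond order is meant the Wiberg bond order in the IAO basis, by charge the IAO charge.

Now we trace the path from the reactant end. Where does the transition state lie? The transition state is reached at 38% of the stretch of the path in which the bonds change. We read O6-C3 and C3-S2 at that place. 38% of the way along the stretch of the path in which the bonds change, the electronic energy at B3LYP-D3(BJ)/ma-def2-SVP (with p functions on hydrogen) in a conductor-like polarizable continuum model of acetonitrile lies 10.2 kcal/mol above the complex of the two partners; O6-C3 measures 2.18 Å (bond order 0.32), C3-S2 measures 2.16 Å (0.61).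

How high is that point as a barrier? We write down a barrier that comes to 10.2 kcal/mol above the complex of the two partners, in electronic energy at B3LYP-D3(BJ)/ma-def2-SVP (with p functions on hydrogen) in a conductor-like polarizable continuum model of acetonitrile. Right beside it goes a barrier that comes to 10.5 kcal/mol above the complex of the two partners, in electronic energy at ωB97M-V/def2-TZVP//B3LYP-D3(BJ)/ma-def2-SVP (with p functions on hydrogen) in a conductor-like polarizable continuum model of acetonitrile.

Is this transition state early or late by the bond orders? Early or late is judged here by the bond orders: on average the two forming and breaking bonds have come 36% of their way at the transition state (early under 40%, late over 60%), which makes it early; the place on the way, in per cent of the stretch, is a second measure. On the shape of the path, along the path the bonds change in one stage.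

Then we read O6-C3 and C3-S2 once again, on the other side of the transition state. 97% of the way along the stretch of the path in which the bonds change, the electronic energy at B3LYP-D3(BJ)/ma-def2-SVP (with p functions on hydrogen) in a conductor-like polarizable continuum model of acetonitrile lies 27.2 kcal/mol below the complex of the two partners; O6-C3 measures 1.51 Å (bond order 0.91), C3-S2 measures 2.70 Å (0.05). The point at 97% of that stretch is not the path's end: its energy stands 11.5 kcal/mol above the minimum at the product end of the path. The step as a whole comes with a -38.7 kcal/mol reaction energy between the minima at the two ends of the path, in electronic energy at B3LYP-D3(BJ)/ma-def2-SVP (with p functions on hydrogen) in a conductor-like polarizable continuum model of acetonitrile.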